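What does it cost to close the ring in this step: `FC(F)(F)[C:1]#[N+:5][S-:3].c1csc([CH:7]=[O:4])c1>>FC(F)(F)[C:1]1=[N:5][S:3][O:4][C@H:7]1c1cccs1`? The step drawn here, read from left to right, is a 1,3-dipolar cycloaddition of a nitrile sulfide to a carbonyl group. This way round is computed here as a rival to the other one; whether partners of these two kinds take it in an experiment is not said here.

Start with the drawing: partner A is `FC(F)(F)[C:1]#[N+:5][S-:3]`, which bears C1, S3 and N5, and partner B is `[O:4]=[CH:7]c1cccs1`, which bears O4 and C7. The trifluoromethyl group sits on C1, and a thiophene ring sits on C7. Look at the product and you count a five-membered ring. Two bonds form, C1-C7 and S3-O4. C7-O4 drops to a single bond, and C1-N5, drawn triple on the left, is drawn double on the right. What do you need to ask now? Does the ring close in one stage, or does an intermediate lie on the way? How long are the two new bonds at the transition state? Which partner gives electrons?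

Begin with the path: the path runs in one stage. The saddle point shows 1.96 Å for C1-C7 and 2.43 Å for S3-O4 at the transition state. The product end of the path has a C1-C7 distance of 1.54 Å at the product end of the path and an S3-O4 distance of 1.72 Å. How far along is that? Note that the charges are IAO charges and the bond orders are of Wiberg's kind, in the IAO basis, at B3LYP-D3(BJ)/def2-SVP. C1-C7 has covered 47% of the way to its product bond order at the transition state, and S3-O4 has covered 33% of the way to its product bond order. The old bonds show a C1-N5 bond order of 1.99 and a C7-O4 bond order of 1.47. The two forming bonds have made 40% of their change in bond order on average, and the saddle point is early.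

Now, who gives electrons? Partner A has given up 0.16 e of charge at the transition state, and partner B has taken up 0.16 e of charge at the transition state. Look at the frontier orbitals as well: the gap from the HOMO of partner B to the LUMO of partner A at B3LYP-D3(BJ)/def2-SVP, 5.4 eV, is larger than the gap from the HOMO of partner A to the LUMO of partner B at B3LYP-D3(BJ)/def2-SVP, 4.9 eV.

Next come the energies, and a word on how they are counted: barriers are counted from the separated molecules; unless something else is named they are given in free energy (low modes after Grimme, 1 M), in the gas phase, at PBE0-D3(BJ)/def2-TZVP//B3LYP-D3(BJ)/def2-SVP. What does it take to bend each partner into shape? The electronic distortion energy of partner A at B3LYP-D3(BJ)/def2-SVP in the gas phase, 21.6 kcal/mol, is larger than that of partner B, 9.5 kcal/mol. Against that stands an electronic interaction energy of -21.3 kcal/mol between the two distorted partners at the transition state at B3LYP-D3(BJ)/def2-SVP in the gas phase.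

And the question you began with? The calculation gives a barrier of 23.8 kcal/mol in free energy (low modes after Grimme, 1 M) above the separated molecules at PBE0-D3(BJ)/def2-TZVP//B3LYP-D3(BJ)/def2-SVP in the gas phase. The step ends with a reaction energy of -12.7 kcal/mol in free energy (low modes after Grimme, 1 M) between the separate, relaxed molecules of the two sides at PBE0-D3(BJ)/def2-TZVP//B3LYP-D3(BJ)/def2-SVP in the gas phase.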